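Which groups sit at the reacting atoms of `CC(C)[CH2:5][S:3][S@:4](C)=[O:2]>>CC(C)[CH:5]=[S:3].C[S:4][OH:2]`? C5 is a methylene carbon that carries an isopropyl group and two hydrogens, one of them H5, and it is bonded to S3. S3 is bonded to S4, a stereogenic sulfur that bears a methyl group and the doubly bonded oxygen O2.

The step drawn here, read from left to right, is a syn elimination of a thiosulfinate over five centres, giving a thiocarbonyl compound and a sulfenic acid.

Which bonds change, and between which atoms? H5 passes from carbon to oxygen: the C5-H5 bond breaks and the O2-H5 bond forms. The S3-S4 bond breaks as well. At the saddle point the reacting atoms form a ring of five atoms.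

What is new in the products? In `CC(C)[CH:5]=[S:3]`, C5-S3 rises to a double bond, and C5 bears one hydrogen. In `C[S:4][OH:2]`, S4-O2 drops to a single bond, and O2 bears the former H5.

On geometries from B3LYP-D3(BJ)/def2-SVP throughout: electronic energies in the gas phase, with barriers from the reactant at its lowest located minimum.

16.0 kcal/mol at B3LYP/def2-SVP, 17.0 kcal/mol at B3LYP-D3(BJ)/def2-SVP: this step's barrier moves by +1.0 kcal/mol between the two.

The moves of 96 steps computed alike in its class have the median +0.7 kcal/mol; eight of ten are found in the span from +0.1 kcal/mol to +1.9 kcal/mol: this step lies inside that span.

The median move of the class, +0.7 kcal/mol, falls short of the allowance in size, so the allowance weighs more; on a next step computed alike the B3LYP/def2-SVP barrier and the class's median together estimate the barrier that B3LYP-D3(BJ)/def2-SVP would give, allowance 1.2 kcal/mol: eight of ten or more of the steps counted came within the allowance.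

Left as they are, this step's two barriers are 1.0 kcal/mol apart; the sum comes to 16.7 kcal/mol with the median, 0.3 kcal/mol away: within the allowance.

This step belongs to the 96 steps counted. The def2-SVP basis is too small for the bonds of oxidised sulfur. On the same geometries the more reliable ωB97M-V/def2-TZVP gives this step a barrier of 27.2 kcal/mol.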